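`O=[C:3]1[CH:4]=[C:1](c2ccncc2)[C@@H:5]1F>>O=[C:3]=[CH:4]/[C:1](c1ccncc1)=[CH:5]\F`

`C[Si](C)(C)[C:1]1=[CH:4][C:3](=O)[C@@H:5]1F>>C[Si](C)(C)/[C:1]([CH:4]=[C:3]=O)=[CH:5]/F`

Read from left to right, both reactions drawn here are of one class: each is an electrocyclic ring opening of a cyclobutenone to a vinylketene.

A single group separates the two structures: the 4-pyridyl member has a pyridine ring on C1, joined through the ring carbon opposite its nitrogen, and the trimethylsilyl member has on that same atom a silicon bearing three methyl groups, joined through silicon. Each reactant is a cyclobutenone, a ring of four carbon atoms containing a ketone and one carbon-carbon double bond. Around that ring, C3 is the carbonyl carbon, C4 bears one hydrogen and is double-bonded to C1, and C5 bears one hydrogen and the fluorine and closes the ring to C3. In both reactions one bond breaks, C3-C5, and no new bond forms. C3-C4 rises to a double bond, C1-C5 rises to a double bond, and C4-C1 drops to a single bond. The changed group stands on an atom that is no end of the breaking bond: C1 is bonded directly to C5, one end of C3-C5. Each product is an open chain, with oxygen on the ketene carbon C3, C4 joined by a single bond to C1, and a fluorine-bearing C5 double-bonded to C1, where the member's group remains.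

For either member a barrier is the height above the reactant at its lowest located minimum; electronic energy and the level B3LYP-D3(BJ)/def2-SVP apply to every barrier here; a gap is called only where it is larger than 1.0 kcal/mol; the geometries come from the gas phase for both media.

In the gas phase the barrier is 33.8 kcal/mol for the 4-pyridyl member and 35.8 kcal/mol for the trimethylsilyl member: the two lie 2.0 kcal/mol apart, and the 4-pyridyl member has the lower barrier.

The barriers in a conductor-like polarizable continuum model of acetonitrile are 35.2 kcal/mol for the 4-pyridyl member and 36.9 kcal/mol for the trimethylsilyl member: the two lie 1.7 kcal/mol apart, and the 4-pyridyl member has the lower barrier.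

From the gas phase to the conductor-like model of acetonitrile the 4-pyridyl member's barrier moves by +1.4 kcal/mol and the trimethylsilyl member's by +1.1 kcal/mol; taken as the trimethylsilyl member's barrier less the 4-pyridyl member's, the gap is +2.0 kcal/mol in the gas phase and +1.7 kcal/mol in the conductor-like model of acetonitrile, a move of 0.3 kcal/mol.

Taking the counted pairs of the class together, 350 pairs of 307 reactions, a single barrier moves by a median of 1.4 kcal/mol, the gap of a pair by a median of 0.4 kcal/mol, signs left aside; eight of ten gaps stay within 0.7 kcal/mol; where the gap is called in the gas phase, in 237 pairs, the order holds in the conductor-like model of acetonitrile in 213, turns in none and is too close to call in 24; this pair is among those counted.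

As for a further pair of this class, the gap in the conductor-like model of acetonitrile is usually found within 0.7 kcal/mol of the gap in the gas phase; against a gap's 0.4 kcal/mol, a barrier's own median move is 1.4 kcal/mol: twice as much or more; how true the continuum model is lies outside these numbers.

This pair's gap moves by 0.3 kcal/mol, within the allowance of 0.7 kcal/mol; the pair's order holds: the 4-pyridyl member has the lower barrier in the gas phase and in the conductor-like model of acetonitrile.

How often such an estimate holds was counted on some computed cases of the class; for further cases it may hold less often.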